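On the alkyne `[CH:3]#[C:8]C(C)C`, C3 is the terminal carbon and bears one hydrogen, while C8 bears an isopropyl group. In the sulfenic acid `C[S:5][OH:4]`, S5 bears a methyl group and O4, and O4 bears H4. With labels on the reacting atoms, the reaction is written `CC(C)[C:8]#[CH:3].C[S:5][OH:4]>>CC(C)[C:8](=[CH2:3])[S@@:5](C)=[O:4]`. The step drawn here, read from left to right, is a syn addition of a sulfenic acid to an alkyne over five centres, giving the vinyl sulfoxide. The O4-H4 bond breaks, H4 passes to C3 in the new C3-H4 bond, and S5 attaches to C8 in the new C8-S5 bond. The product has a C3-C8 double bond in place of the triple bond: C3 is now a methylene end bearing two hydrogens, C8 bears the isopropyl group and sulfur, and S5, a stereocentre, bears the methyl group, C8 and a doubly bonded O4. Gas phase, electronic energies, barriers from the separated molecules; the geometries come from B3LYP-D3(BJ)/def2-SVP. At M06-2X/def2-TZVP this step's barrier is 13.2 kcal/mol, at ωB97M-V/def2-TZVP 12.6 kcal/mol: a move by -0.6 kcal/mol. The median move among 338 steps of its class computed alike is -0.6 kcal/mol; eight of ten moves range from -1.1 kcal/mol to -0.3 kcal/mol: this step lies inside that span. What carries over to a next step computed alike is the barrier at M06-2X/def2-TZVP plus the class's median, with an allowance of 0.5 kcal/mol, as an estimate of the barrier at ωB97M-V/def2-TZVP: it held in eight of ten or more of these steps. Left as they are, this step's two barriers are 0.6 kcal/mol apart; the sum comes to 12.6 kcal/mol with the median, 0.0 kcal/mol away: within the allowance. This step is one of the 338 steps counted.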